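`C1CC1[N+:5](=[CH2:7])[O-:9].C/[CH:6]=[CH:3]/CO`

Start with the groups on the reacting atoms. On one side stands a molecule built around N5: this nitrogen carries a cyclopropyl ring, a double bond to C7 and a single bond to O9. C7 is a methylene end with two hydrogens and no other substituent. N5 bears the formal positive charge and O9 the formal negative one. On the other side stands an alkene with its double bond between C6 and C3. C6 carries a methyl group and one hydrogen; C3 carries a hydroxymethyl group and one hydrogen. The step as drawn is `C1CC1[N+:5](=[CH2:7])[O-:9].C/[CH:6]=[CH:3]/CO>>C[C@@H:6]1[CH2:7][N:5](C2CC2)[O:9][C@H:3]1CO`.

As drawn, from left to right, this step is a 1,3-dipolar cycloaddition of a nitrone to an alkene.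

The drawing says which bonds must change. Two bonds form: C7-C6 joins the methylene end to the carbon with the methyl group, and O9-C3 joins the oxygen to the carbon with the hydroxymethyl group. C7-N5 drops to a single bond, and so does C6-C3. The product as drawn has a ring of five atoms. That ring runs through C6, C7, N5, O9 and C3, with the cyclopropyl ring left on N5, the methyl group on C6 and the hydroxymethyl group on C3.

The setting, unless another is named: electronic energy, B3LYP-D3(BJ)/def2-SVP, the gas phase, with a barrier measured from the complex of the two partners. By bond order is meant the Wiberg bond order in the IAO basis.

Where on the path does the transition state lie? The transition state comes at 48% of the stretch of the path in which the bonds change. Judged by how far the bond changes have come, the transition state is early. The path has a single stage.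

How high does that transition state stand above the complex of the two partners? The calculation finds a barrier of 15.6 kcal/mol in electronic energy above the complex of the two partners at B3LYP-D3(BJ)/def2-SVP in the gas phase. Beside it stands a barrier of 18.4 kcal/mol in electronic energy above the complex of the two partners at ωB97M-V/def2-TZVP//B3LYP-D3(BJ)/def2-SVP in the gas phase.

How long are C7-C6 and O9-C3 at the middle of the stretch, and what bond orders do they carry? 50% into the stretch of the path in which the bonds change, the electronic energy at B3LYP-D3(BJ)/def2-SVP in the gas phase stands at 15.6 kcal/mol above the complex of the two partners; C7-C6 is 2.10 Å long (bond order 0.45), O9-C3 is 2.16 Å long (0.34).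

And where do C7-C6 and O9-C3 stand towards the close of the stretch? 96% into that stretch the energy stands at -11.8 kcal/mol; C7-C6 is 1.59 Å long (bond order 0.94), O9-C3 is 1.63 Å long (0.82).

The point at 96% of that stretch is not the path's end: its energy stands 8.7 kcal/mol above the minimum at the product end of the path. The calculation gives a -20.5 kcal/mol reaction energy in electronic energy between the minima at the two ends of the path at B3LYP-D3(BJ)/def2-SVP in the gas phase.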